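Question: along what path do the two molecules of the reaction `C[C:3]#[N+:7][CH2-:2].C[Si](C)(C)[C:5]#[CH:6]>>C[Si](C)(C)[C:5]1=[CH:6][C:3](C)=[N:7][CH2:2]1` join, and where on that path does the transition state lie?

Answer: two bonds have to be made, C3-C6 and C2-C5, and none has to be broken. Begin with the structures that carry them. In `C[C:3]#[N+:7][CH2-:2]` N7 stands between C3 and C2. The drawing gives N7 a formal positive charge and C2, a methylene end, a formal negative charge, and C3 carries a methyl group. In `C[Si](C)(C)[C:5]#[CH:6]` C5 carries the trimethylsilyl group and C6 carries one hydrogen. C6-C5 is drawn as a triple bond here and as a double bond in `C[Si](C)(C)[C:5]1=[CH:6][C:3](C)=[N:7][CH2:2]1`, and C3-N7 likewise goes from a triple to a double bond. C3-C6 forms at the alkyne carbon with the hydrogen, and C2-C5 forms at the alkyne carbon with the silicon. Neither molecule holds a ring as drawn, so the ring of the product is made in this step. That ring has five members. Three of them come from the nitrogen-bearing molecule and two from the alkyne. In the drawn product the methyl group still stands on C3, the trimethylsilyl group still stands on C5, and C2 is a methylene group of the ring, bonded to N7. C6 keeps its hydrogen.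

The step drawn here, read from left to right, is a 1,3-dipolar cycloaddition of a nitrile ylide to an alkyne.

Unless something else is named, an energy here is an electronic energy at B3LYP-D3(BJ)/def2-SVP in the gas phase and a barrier is counted from the complex of the two partners. Further, the bond orders are of Wiberg's kind, in the IAO basis.

The pairs of atoms to watch are C3 with C6 and C2 with C5, and for them at 3% of the stretch of the path in which the bonds change, the electronic energy at B3LYP-D3(BJ)/def2-SVP in the gas phase is 4.4 kcal/mol above the complex of the two partners, with C3-C6 at 2.67 Å (bond order 0.08), C2-C5 at 3.01 Å (0.06). Where does the transition state lie? The transition state is reached at 30% of the stretch of the path in which the bonds change. How high does it stand? The calculation gives a 6.9 kcal/mol barrier at B3LYP-D3(BJ)/def2-SVP in the gas phase, in electronic energy, above the complex of the two partners. Beside it stands a 9.0 kcal/mol barrier at ωB97M-V/def2-TZVP//B3LYP-D3(BJ)/def2-SVP in the gas phase, in electronic energy, above the complex of the two partners. How far have the two forming bonds come at that point? At the transition state the two forming bonds stand, on average, at 18% of their change in bond order; under 40% counts as early and over 60% as late, so it is early; the per cent of the stretch measures something else, the place on the way. The path runs in one stage.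

Then, for C3-C6 and C2-C5, at 97% of the stretch of the path in which the bonds change, the electronic energy at B3LYP-D3(BJ)/def2-SVP in the gas phase is 63.5 kcal/mol below the complex of the two partners, with C3-C6 at 1.57 Å (bond order 1.03), C2-C5 at 1.71 Å (0.93). The path goes on beyond the point at 97% of that stretch: the energy there is still 20.5 kcal/mol above the minimum at the product end of the path. The step carries a reaction energy of -84.0 kcal/mol at B3LYP-D3(BJ)/def2-SVP in the gas phase, in electronic energy, between the minima at the two ends of the path.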